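In `C[c:5]1[n:7][cH:6][cH:1][n:8][n:4]1.COC(=O)O[CH:10]=[CH2:11]>>COC(=O)O[C@@H:10]1[C@H:1]2[CH:6]=[N:7][C@:5](C)([N:4]=[N:8]2)[CH2:11]1`, C5 of the six-membered ring carries a methyl group and has the ring nitrogens N4 and N7 as neighbours, while C1 carries a hydrogen and has N8 and C6 as neighbours. The alkene carries a hydrogen and the oxygen of a methyl carbonate group on C10; C11 is its unsubstituted methylene end. The step drawn here, read from left to right, is a Diels-Alder reaction of an azine with an alkene. The ring holds three nitrogen atoms, N4, N7 and N8, and three carbon atoms, C1, C5 and C6; N4 and N8 are adjacent, and N7 stands between C5 and C6. C5 and C1 lie across the ring from each other, with two atoms between them along either path: N4 and N8 on one side, N7 and C6 on the other. These two carbons are the reacting atoms of the ring, and C10 and C11 are those of the alkene. Two bonds form: C5-C11 joins the methyl-bearing ring carbon to the methylene end, and C1-C10 joins the ring carbon bearing hydrogen to the alkene carbon bearing the carbonate oxygen. C11-C10 drops to a single bond. In the ring, C5-N4, N8-C1, C5-N7 and C6-C1 each drop to a single bond, while N4-N8 and N7-C6 each rise to a double bond. The product is bicyclic: C1 and C5 are bridgeheads linked by three two-atom bridges, N8 to N4, C6 to N7 and C10 to C11. C5 now bears the methyl group, N4, N7 and C11; C1 bears a hydrogen, N8, C6 and C10. Counted from the separated molecules: electronic energies, gas phase, geometries from B3LYP-D3(BJ)/def2-SVP throughout. From M06-2X/def2-TZVP to ωB97M-V/def2-TZVP this step's barrier goes from 20.8 kcal/mol to 20.8 kcal/mol: by 0.0 kcal/mol. For that change the class's median is +0.3 kcal/mol over 221 steps computed alike; eight of ten lie between -0.1 kcal/mol and +0.6 kcal/mol; this step lies inside that span. A small median move, +0.3 kcal/mol: on a next step of this class computed alike allow for 0.4 kcal/mol around the barrier at M06-2X/def2-TZVP with the median added: so near the sum came to the barrier at ωB97M-V/def2-TZVP in eight of ten or more of these steps. For this step the sum is 21.1 kcal/mol and the barrier at ωB97M-V/def2-TZVP 20.8 kcal/mol: 0.3 kcal/mol apart, within the allowance.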